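Which bonds have to be made and broken in `C[C:8][O:1]C.C[SiH:5](C)C1CC1>>C[C@H:8]([O:1]C)[Si:5](C)(C)C1CC1`, and what does each side look like?

The step drawn here, read from left to right, is an insertion of a singlet carbene into the Si-H bond of a hydrosilane.

Two bonds have to be made, C8-Si5 and C8-H5, and one has to be broken, Si5-H5. Start with the left side. One molecule, `C[C:8][O:1]C`, is the carbene: C8 carries a methyl group and O1, and O1 carries a second methyl group. As drawn, C8 has two bonds and no hydrogen. The other molecule, `C[SiH:5](C)C1CC1`, is the hydrosilane: Si5 carries two methyl groups, a cyclopropyl group and H5. The cyclopropyl group is a three-membered carbon ring. Both molecules are neutral as drawn, with no formal charge on any atom.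

On the right stands a single molecule, `C[O:1][C@@H:8](C)[Si:5](C)(C)C1CC1`, a silane with a methoxy group on the carbon attached to silicon. H5 passes from Si5 to C8. C8 now has four bonds: to its methyl carbon, to O1, to Si5 and to the former H5. These four partners all differ, and the product is drawn with one defined configuration at C8. Si5 carries C8, two methyl groups and the cyclopropyl group.

Each reaction energy is taken between the separate, relaxed molecules of the two sides; one set of geometries, optimised at B3LYP-D3(BJ)/def2-SVP, serves both levels; the comparison is of electronic energies in the gas phase. The reaction energy of this step is -74.3 kcal/mol at M06-2X/def2-TZVP, -72.6 kcal/mol at ωB97M-V/def2-TZVP: the reaction energy shifts by +1.7 kcal/mol. Over 39 counted steps of this class, the median shift is +1.9 kcal/mol and eight of ten fall between +1.4 kcal/mol and +2.4 kcal/mol; this step is among those counted and lies inside that span. For a further step in this class, the reaction energy at ωB97M-V/def2-TZVP is estimated as the one at M06-2X/def2-TZVP plus 1.9 kcal/mol, allowing 0.5 kcal/mol, that span's farthest reach from its median; such a margin covers the move from one level to the other and says nothing of the error left at the second. Applied to this step, the rule turns -74.3 kcal/mol into -72.4 kcal/mol (plus 1.9 kcal/mol), where ωB97M-V/def2-TZVP gives -72.6 kcal/mol; 0.2 kcal/mol apart, inside the margin.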